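Question: for the step `C=C(C)[CH2:9][NH:8][CH2:3][C:1](N)=O>>C=C(C)/[CH:9]=[NH+:8]\[CH2-:3].N[CH:1]=O`, which bonds change, what is its barrier, and what allowance belongs to a next step of its class?

In this step the reactant `C=C(C)[CH2:9][NH:8][CH2:3][C:1](N)=O` has the carbonyl carbon C1 of a primary amide group bonded to the methylene carbon C3, an isopropenyl group on the methylene carbon C9, and the secondary amine nitrogen N8 between C3 and C9. By its class are meant the steps of two public data sets, computed anew, that share its pattern of bonds formed, broken and changed in order between the same elements.

C1 bears the carbonyl oxygen and an amino group beside its bond to C3. C3 bears two hydrogens. C9 bears two hydrogens, one of them H9, and N8 bears one hydrogen. The reactant is drawn with no formal charges. C9 and C1 are linked through N8 and C3, and the hydrogen H9 passes from the one carbon to the other. Three bonds appear in this account as drawn: C3-C1 breaks, C9-H9 breaks, and C1-H9 forms. The carbon-carbon double bond of the isopropenyl group and its methyl group are drawn the same on both sides, and C3 stays attached to N8 by a bond drawn single on both sides.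

One molecule gives two. The new bond of the formamide `N[CH:1]=O` is C1-H9: C1 now bears the former H9, the amino group and the carbonyl oxygen. In `C=C(C)/[CH:9]=[NH+:8]\[CH2-:3]`, C9 now bears one hydrogen and the isopropenyl group and is drawn with a double bond to N8, N8 bears a formal positive charge, and C3 bears a formal negative charge. The two formal charges stand on neighbouring atoms, and this product is neutral overall.

Counted from the minimum at the reactant end of the path: electronic energies, gas phase, geometries from B3LYP-D3(BJ)/def2-SVP throughout. Between M06-2X/def2-TZVP and ωB97M-V/def2-TZVP this step's barrier moves by +0.7 kcal/mol: from 74.0 kcal/mol to 74.7 kcal/mol. In its class, 79 steps computed alike, the same change comes to +0.4 kcal/mol in the median and to between -0.1 kcal/mol and +0.8 kcal/mol in eight of ten: this step lies inside that span. The class's median move, +0.4 kcal/mol, is small: what counts on a next step of this class computed alike is the allowance: the barrier at M06-2X/def2-TZVP with the median added came within 0.5 kcal/mol of the barrier at ωB97M-V/def2-TZVP in eight of ten or more of these steps. For this step the sum is 74.4 kcal/mol and the barrier at ωB97M-V/def2-TZVP 74.7 kcal/mol: 0.3 kcal/mol apart, within the allowance; taken as it is, the barrier at M06-2X/def2-TZVP misses that at ωB97M-V/def2-TZVP by 0.7 kcal/mol; this step is itself among the 79 steps counted.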